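Look first at what sits on the reacting atoms. The five-membered ring `Br[c:7]1[cH:5][cH:1]o[cH:9]1` holds an oxygen flanked by C1 and C9, and C7, next to C9, bears the bromine. The partner `NC(=O)[CH:4]=[CH2:3]` has a methylene end, C3, and a carbon C4 that carries the amide group. Which bonds must appear? C1-C3 forms and C9-C4 forms, two new bonds in the same step. Inside the old ring, C1-C5 drops to a single bond, C7-C9 drops to a single bond, and C5-C7 rises to a double bond. In the alkene, C3-C4 drops to a single bond. The oxygen ends up as the bridge of the bicyclic product `NC(=O)[C@H]1C[C@@H]2C=C(Br)[C@H]1O2`. At the saddle point the reacting atoms make a ring of six, in the exo arrangement, with the amide carbonyl s-cis to the C3-C4 double bond.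

What would you guess from the drawings alone? The forecaster reasoned that the ring oxygen feeds density to both carbons beside it, and that the amide carbonyl makes C3 the poorer end of the alkene. It thought the bromine would perturb the ring only slightly. The forecaster judged the amide a moderate activator, so the barrier should be neither low nor prohibitive. It reasoned that the five-membered ring gives up its cyclic stabilisation on reacting, which should push the barrier up and limit the energy released. Two new sigma bonds in exchange for two pi bonds should still leave the adduct below the reactants, in the forecaster's view.

Now you need a convention, and it is this: unless something else is named, an energy here is an electronic energy at ωB97M-V/def2-TZVP on geometries from B3LYP-D3(BJ)/def2-SVP in the gas phase, and a barrier is counted from the separated molecules. For this saddle point the calculation gives an 18.1 kcal/mol barrier in electronic energy above the separated molecules at ωB97M-V/def2-TZVP//B3LYP-D3(BJ)/def2-SVP in the gas phase. On the height of the climb, the blind forecast of 21.5 kcal/mol for the barrier in electronic energy above the separated molecules at ωB97M-V/def2-TZVP//B3LYP-D3(BJ)/def2-SVP in the gas phase lies 3.4 kcal/mol over the calculated value. And the other side of the hill? The blind forecast of -13.0 kcal/mol for the reaction energy in electronic energy between the separate, relaxed molecules of the two sides at ωB97M-V/def2-TZVP//B3LYP-D3(BJ)/def2-SVP in the gas phase lies 5.6 kcal/mol over the calculated value.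

Is that barrier the only number you can quote for this saddle point? Keep the structures fixed and change the method: on the geometries optimised at B3LYP-D3(BJ)/def2-SVP, the saddle point's and those of the minima on both sides, the barrier in electronic energy above the separated molecules in the gas phase comes to 15.0 kcal/mol at B3LYP-D3(BJ)/def2-SVP, 22.5 kcal/mol at B3LYP/6-31G(d), 18.1 kcal/mol at M06-2X/def2-TZVP, 13.5 kcal/mol at PBE0-D3(BJ)/def2-TZVP and 18.1 kcal/mol at ωB97M-V/def2-TZVP. Take the shifts one at a time. Going from B3LYP-D3(BJ)/def2-SVP to B3LYP/6-31G(d)//B3LYP-D3(BJ)/def2-SVP, in electronic energy in the gas phase, raises the barrier, counted from the separated molecules, by 7.5 kcal/mol. Next, going from B3LYP-D3(BJ)/def2-SVP to M06-2X/def2-TZVP//B3LYP-D3(BJ)/def2-SVP, in electronic energy in the gas phase, raises the barrier, counted from the separated molecules, by 3.1 kcal/mol. In the third case, going from B3LYP-D3(BJ)/def2-SVP to PBE0-D3(BJ)/def2-TZVP//B3LYP-D3(BJ)/def2-SVP, in electronic energy in the gas phase, lowers the barrier, counted from the separated molecules, by 1.5 kcal/mol.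

What does a surrounding medium do? For the nonpolar one, going from the gas phase to a conductor-like polarizable continuum model of toluene at B3LYP-D3(BJ)/def2-SVP, in electronic energy, moves the barrier, counted from the separated molecules, by 0.3 kcal/mol, which counts as about the same, and going from the gas phase to the SMD (solvation model based on density) continuum model of toluene at B3LYP-D3(BJ)/def2-SVP, in electronic energy, moves the barrier, counted from the separated molecules, by 0.2 kcal/mol, which counts as about the same. For the polar one, going from the gas phase to a conductor-like polarizable continuum model of acetonitrile at B3LYP-D3(BJ)/def2-SVP, in electronic energy, moves the barrier, counted from the separated molecules, by 0.6 kcal/mol, which counts as about the same, and going from the gas phase to the SMD (solvation model based on density) continuum model of acetonitrile at B3LYP-D3(BJ)/def2-SVP, in electronic energy, moves the barrier, counted from the separated molecules, by 0.1 kcal/mol, which counts as about the same.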